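Start with what is drawn. The diene `C=CC(=C)C` meets the nitroalkene `C/C=C/[N+](=O)[O-]`, and the whole change is `C[C:1]([CH:8]=[CH2:2])=[CH2:7].C/[CH:9]=[CH:3]/[N+](=O)[O-]>>C[C:1]1=[CH:8][CH2:2][C@H:3]([N+](=O)[O-])[C@@H:9](C)[CH2:7]1`. Two bonds form, C2-C3 and C7-C9, and a ring of six atoms closes. C3 carries the nitro group and C9 carries a methyl group. The group that varies stands on C1, an inner carbon of the diene. C1 itself takes up no new bond; it is joined to C7, which does, and to C8. In the second reaction the diene is `[CH2:2]=[CH:8][C:1](=[CH2:7])F`, with fluorine on C1 where the methyl group was, and the nitroalkene is unchanged. Both transition states are endo.

What would this one swap do? The forecaster reasoned that the diene gives electrons and the nitroalkene takes them. A methyl group on C1 was expected to push some density into the diene and to help it along. Fluorine, the forecaster argued, gives a little back through its lone pairs while it pulls density out of the whole diene through the sigma frame, and the pull should outweigh the gift. The forecaster thought that the small size of fluorine would bring no compensation. It therefore expected the methyl member to have the lower barrier, by a moderate gap.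

A word on conventions: energies are given in electronic energy at ωB97M-V/def2-TZVP//B3LYP-D3(BJ)/def2-SVP in the gas phase, unless something else is named, and a barrier is counted from the separated molecules. On the order of the two, the blind forecast that the methyl member would have the lower barrier holds: the barrier in electronic energy above the separated molecules at ωB97M-V/def2-TZVP//B3LYP-D3(BJ)/def2-SVP in the gas phase for the fluoro member, 18.7 kcal/mol, is higher than that for the methyl member, 17.2 kcal/mol. The barrier in electronic energy above the separated molecules at ωB97M-V/def2-TZVP//B3LYP-D3(BJ)/def2-SVP in the gas phase of the fluoro member lies 1.5 kcal/mol above that of the methyl member. As for the size of that difference, the blind forecast of 2.0 kcal/mol for the gap by which the methyl member would lie below the other, both barriers taken in electronic energy above the separated molecules at ωB97M-V/def2-TZVP//B3LYP-D3(BJ)/def2-SVP in the gas phase, came out 0.5 kcal/mol too large, which counts as a hit.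

Now the two transition states, starting with the bond next to the changed group. C7 is the neighbour of C1, and its new bond is C7-C9. For what follows, the bond orders are of Wiberg's kind, in the IAO basis, at B3LYP-D3(BJ)/def2-SVP. In the optimised structure, C7-C9 at the transition state of the methyl member, 2.13 Å, is shorter than C2-C3, 2.42 Å, and at the transition state of the methyl member, C7-C9 is further along than C2-C3. With fluorine on C1, C7-C9 at the transition state of the fluoro member, 2.13 Å, is shorter than C2-C3, 2.41 Å, and at the transition state of the fluoro member, C2-C3 is less advanced than C7-C9. Set side by side, the two members are about the same in the C2-C3 distance, the C7-C9 distance, the mean share of their change in bond order that the two forming bonds have made and the synchronicity, all at the transition state. On the position along the path, the transition state is early in both members.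

Where does each step end? The calculation finds that the reaction energy in electronic energy between the separate, relaxed molecules of the two sides at ωB97M-V/def2-TZVP//B3LYP-D3(BJ)/def2-SVP in the gas phase for the methyl member, -49.7 kcal/mol, and that for the fluoro member, -48.9 kcal/mol, are about the same. One check remains, the barriers at the level of the geometries themselves: the barrier in electronic energy above the separated molecules at B3LYP-D3(BJ)/def2-SVP in the gas phase for the methyl member, 10.1 kcal/mol, is lower than that for the fluoro member, 11.8 kcal/mol.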